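Let us start with what we can read off the board. The dienophile `CO/[CH:2]=[CH:3]/C#N` carries a methoxy group on C2 and a cyano group on C3, and both of those carbons gain a bond. The diene is `[CH2:5]=[CH:9][C:6](=[CH2:7])C` in the methyl member and `[CH2:5]=[CH:9][C:6](=[CH2:7])Br` in the bromo member. Its two ends are C5 and C7. Two bonds form, C5-C3 and C7-C2, and they close a six-membered ring. In the drawn product C9-C6 rises to a double bond, while C5-C9, C6-C7 and C3-C2 each drop to a single bond.

The one thing we change is the group on C6. That carbon gains no new bond itself, but it stands right next to C7, which does. In both members the reacting atoms form a ring of six atoms at the transition state, and the shape is exo.

What might we say before any calculation? The forecaster reasoned that the methyl group would raise the occupied frontier orbital of the diene. It thought this would strengthen the interaction of C5 with C3. Bromine should give electrons through its lone pairs and withdraw them by induction. The forecaster judged that the inductive pull would dampen the diene on balance. The forecaster expected the methyl member to have the lower barrier. It reasoned that the methoxy group would partly offset the cyano group, and that this would limit the gap between the members.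

Unless something else is named, an energy here is an electronic energy at ωB97M-V/def2-TZVP on geometries from B3LYP-D3(BJ)/def2-SVP in the gas phase, and a barrier is counted from the separated molecules. The blind forecast that the methyl member would have the lower barrier does not hold: the barrier in electronic energy above the separated molecules at ωB97M-V/def2-TZVP//B3LYP-D3(BJ)/def2-SVP in the gas phase for the methyl member, 26.1 kcal/mol, is higher than that for the bromo member, 21.8 kcal/mol. As for the size of the gap, the blind forecast of 1.5 kcal/mol for the gap by which the methyl member would lie below the other, both barriers taken in electronic energy above the separated molecules at ωB97M-V/def2-TZVP//B3LYP-D3(BJ)/def2-SVP in the gas phase, came out 5.8 kcal/mol too large. Going from one member to the other, the barrier in electronic energy above the separated molecules at ωB97M-V/def2-TZVP//B3LYP-D3(BJ)/def2-SVP in the gas phase of the bromo member lies 4.3 kcal/mol below that of the methyl member.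

Now let us look inside each transition state. Charges are IAO charges and bond orders are Wiberg bond orders in the IAO basis, at B3LYP-D3(BJ)/def2-SVP. The transition state is early in both members.

The group stands on C6, next to C7. The bond we ask about now is C7-C2. The share of its change in bond order that C7-C2 has made at the transition state of the methyl member, 46%, is larger than that at the transition state of the bromo member, 36%. On C7 itself, the charge on C7 at the transition state of the bromo member, -0.31 e, is more negative than that at the transition state of the methyl member, -0.27 e.

Then we go to the other end of the diene and to the other new bond, C5-C3. The two members are about the same in the share of its change in bond order that C5-C3 has made, the charge on C5 and the charge on C2, all at the transition state. On the dienophile carbon of that bond, the charge on C3 at the transition state of the methyl member, -0.26 e, is more negative than that at the transition state of the bromo member, -0.23 e. Setting the two new bonds of one member side by side, at the transition state of the bromo member, C5-C3 and C7-C2 are about equally far along.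

Where does the step end? In the ring product, the reaction energy in electronic energy between the separate, relaxed molecules of the two sides at ωB97M-V/def2-TZVP//B3LYP-D3(BJ)/def2-SVP in the gas phase for the methyl member, -41.8 kcal/mol, and that for the bromo member, -42.3 kcal/mol, are about the same.

Going back to the barriers, we can look at the level of the geometries, where the barrier in electronic energy above the separated molecules at B3LYP-D3(BJ)/def2-SVP in the gas phase for the bromo member, 16.1 kcal/mol, is lower than that for the methyl member, 20.0 kcal/mol.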